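`O=[C:8]1[C:7](=O)[C@H:2](O)[NH:1]1`

At the saddle point the reacting atoms N1, C2, C7 and C8 form a ring of four atoms, and the reaction as drawn is `O=[C:8]1[C:7](=O)[C@H:2](O)[NH:1]1>>O=[C:7]=[CH:2]O.O=[C:8]=[NH:1]`. In this step a carbon-carbon bond breaks, a carbon-nitrogen bond breaks, a carbon-carbon single bond becomes a double bond and a carbon-nitrogen single bond becomes a double bond; the steps of its class, steps that start from one molecule, taken from two public data sets and computed anew, all share this pattern of bonds between the same elements. The sorting looks at the changing bonds and at which of them share an atom, at nothing beyond in the molecule; the members hold up to 9 non-hydrogen atoms. The reactant is a four-membered cyclic amide whose ring holds one nitrogen and three carbons. N1 bears one hydrogen and is bonded to C2 and C8. C8 is the amide carbonyl carbon. C7, its neighbour in the ring, is a ketone carbonyl carbon, which places two carbonyl groups on adjacent ring atoms. C2 stands between N1 and C7, bears a hydroxyl group and a hydrogen, and is the one stereocentre of the molecule. The two bonds that break, C8-C7 and C2-N1, share no atom, and one molecule gives two. C2-C7 rises to a double bond, which gives hydroxyketene: C7 now bears two double bonds, one to C2 and one to its oxygen, and C2 is no longer a stereocentre. N1-C8 rises to a double bond, which gives isocyanic acid: C8 now bears two double bonds, one to N1 and one to its oxygen. In this class one molecule passes through the saddle point; its barriers here are measured from the minimum at the reactant end of the path, at B3LYP-D3(BJ)/def2-SVP, gas phase, on that level's own geometries and harmonic frequencies. No vibration is ever at rest; what all of them keep at absolute zero is the zero-point energy, and its change enters the barrier. The electronic barrier of this step, 56.3 kcal/mol, becomes 53.8 kcal/mol with zero-point energy: the correction amounts to -2.5 kcal/mol. -3.1 kcal/mol is the median correction over 77 of the class's steps, and -3.9 kcal/mol to -1.9 kcal/mol holds four in five of them; the step told here lies inside that range. Taking 3.1 kcal/mol off the electronic barrier of each of these steps gave the one with zero-point energy to within 1.2 kcal/mol in at least four cases in five: the margin to keep. For this step the median correction gives 53.2 kcal/mol, the computed barrier 53.8 kcal/mol: a gap of 0.6 kcal/mol, inside the margin.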